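Student: How do I follow this reaction along its path, from `c1ccc([C:6]#[N+:4][S-:7])cc1.Fc1cccc([C:8]#[CH:5])c1>>Fc1cccc(-[c:8]2[c:6](-c3ccccc3)[n:4][s:7][cH:5]2)c1`?

Tutor: Take it slowly, and begin with the groups on the reacting atoms. The molecule on the left is a chain of three atoms, C6, N4 and S7. C6 carries a phenyl ring and is drawn with a triple bond to N4. N4 bears the formal plus charge, and S7, at the other end of the chain, bears the formal minus charge. The other molecule is an alkyne with a triple bond between C8 and C5. C8 carries a phenyl ring with a fluorine meta to the alkyne, and C5 carries a hydrogen.

As drawn, from left to right, this step is a 1,3-dipolar cycloaddition of a nitrile sulfide to an alkyne.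

Now read the right-hand side of the drawing. The product contains a five-membered ring. Follow its atoms around: C8, C6, N4, S7, C5, and back to C8. The phenyl ring is still on C6, the fluorinated ring is still on C8, and the hydrogen is still on C5. No atom of either molecule is lost. Comparing the two sides gives you the new connections. C6-C8 forms and joins the two carbons that carry the rings. S7-C5 forms and joins the sulfur to the carbon that carries the hydrogen. C6 and S7 come from one molecule, C8 and C5 from the other. The atoms of C6-N4 and C8-C5 stay bonded to each other, and both of these bonds become part of the ring.

Two conventions come next. What follows is electronic energy at B3LYP-D3(BJ)/def2-SVP in the gas phase, with each barrier counted from the complex of the two partners, wherever nothing else is named. By bond order is meant the Wiberg bond order in the IAO basis.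

With those in hand, keep your eye on the two forming bonds. Where does the transition state lie? The transition state comes at 31% of the stretch of the path in which the bonds change.

How do C6-C8 and S7-C5 stand at that point? 31% of the way along the stretch of the path in which the bonds change, the electronic energy at B3LYP-D3(BJ)/def2-SVP in the gas phase lies 15.5 kcal/mol above the complex of the two partners; C6-C8 measures 2.41 Å (bond order 0.20), S7-C5 measures 2.48 Å (0.34).

How high is the barrier? The computed climb comes out as a 15.5 kcal/mol barrier at B3LYP-D3(BJ)/def2-SVP in the gas phase, in electronic energy, above the complex of the two partners. Beside it stands a 17.4 kcal/mol barrier at ωB97M-V/def2-TZVP//B3LYP-D3(BJ)/def2-SVP in the gas phase, in electronic energy, above the complex of the two partners.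

How would you class this transition state by its bonds? At the transition state the two forming bonds stand, on average, at 22% of their change in bond order; under 40% counts as early and over 60% as late, so it is early; the per cent of the stretch measures something else, the place on the way. Along the path the bonds change in one stage.

Then return to the atoms C6, C8, S7 and C5. 100% of the way along the stretch of the path in which the bonds change, the electronic energy at B3LYP-D3(BJ)/def2-SVP in the gas phase lies 50.8 kcal/mol below the complex of the two partners; C6-C8 measures 1.49 Å (bond order 1.15), S7-C5 measures 1.83 Å (1.14). From the point at 100% of that stretch the energy has 16.3 kcal/mol yet to fall to the minimum at the product end of the path. The calculation gives a -67.1 kcal/mol reaction energy at B3LYP-D3(BJ)/def2-SVP in the gas phase, in electronic energy, between the minima at the two ends of the path. With the geometries unchanged, a better level, ωB97M-V/def2-TZVP, gives this step a reaction energy of -76.8 kcal/mol.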